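The forecaster had the two drawn structures, the list of bonds that change, and nothing numerical. The starting material is `COCC(C)(N)C(C)C` and the product is `COC(C)(N)CC(C)C`. With labels the change reads `C[O:6][CH2:4][C:1](C)(N)[CH:9](C)C>>C[O:6][C:1](C)(N)[CH2:4][CH:9](C)C`. C1 is the carbon that carries the amino group and a methyl group. C4 is the methylene carbon next to it, O6 is the methoxy oxygen on C4, and C9 is the central carbon of the isopropyl group on C1. Two groups swap places across the link between C1 and C4. C1-C9 breaks and C9-C4 forms. C4-O6 breaks and C1-O6 forms. The reacting atoms make a ring of four atoms at the transition state.

The forecaster reasoned that two strong single bonds would have to be weakened at once in a cramped ring with poor overlap. It thought that such a swap in a neutral saturated molecule should be intrinsically difficult. The forecaster argued that the amino group would take up some of the positive character expected at C1. It reasoned that the oxygen lone pairs could bridge both carbons better than an alkyl group could. The forecaster judged that the migrating isopropyl carbon would be tolerable as a bridging group but should give no strong help. The barrier was still expected to be high. For the geometry, the forecaster pictured C1-C9 as stretched past a normal single bond yet still within bonding range. It expected C1-O6 to be the shorter of the two contacts, and it reasoned that this bond should also be the shorter one when complete. The forecaster thought that the size of the barrier and the symmetric nature of the exchange would put the transition state near the middle of the path.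

Now the geometry of the saddle point, starting at the isopropyl group. The optimised structures have C1-C9 at 1.56 Å at the reactant end of the path and then C1-C9 at 2.29 Å at the transition state. The forecast of 2.10 Å for C1-C9 is 0.19 Å shorter than the calculated value. The oxygen is the next thing to look at. In the calculation it arrives at C1 with C1-O6 at 2.40 Å, on the way to C1-O6 at 1.45 Å at the product end of the path. On that carbon-oxygen contact, the blind forecast of 1.95 Å for C1-O6 at the transition state is 0.45 Å shorter than the calculated value. The guess that C1-O6 would be the shorter of the two contacts does not hold: at the transition state it is longer than C1-C9.

Distances alone do not tell how much bonding is left, and for that a convention is needed: bond orders are Wiberg bond orders in the IAO basis and charges are IAO charges. For the two breaking bonds, C1-C9 has covered 75% of the way to its product bond order at the transition state, and C4-O6 has covered 69% of the way to its product bond order. For the two forming bonds, C9-C4 has covered 42% of the way to its product bond order, while C1-O6 has covered 8% of the way to its product bond order. Across the ring, the four forming and breaking bonds have made 49% of their change in bond order on average. As to where the saddle point lies along the path, the blind forecast that the transition state would be central holds: the transition state is central.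

What remains is the height of the climb. For the energies, the level is B3LYP-D3(BJ)/def2-SVP in the gas phase and the energies are given in electronic energy, unless something else is named; a barrier is counted from the minimum at the reactant end of the path. With a different functional on the same geometries, the computed result is an 89.4 kcal/mol barrier in electronic energy above the minimum at the reactant end of the path at M06-2X/def2-TZVP//B3LYP-D3(BJ)/def2-SVP in the gas phase. A third functional returns an 88.0 kcal/mol barrier in electronic energy above the minimum at the reactant end of the path at ωB97M-V/def2-TZVP//B3LYP-D3(BJ)/def2-SVP in the gas phase. At the level of the geometry itself the swap faces an 82.3 kcal/mol barrier in electronic energy above the minimum at the reactant end of the path at B3LYP-D3(BJ)/def2-SVP in the gas phase. The blind forecast of 57.0 kcal/mol for the barrier in electronic energy above the minimum at the reactant end of the path at B3LYP-D3(BJ)/def2-SVP in the gas phase lies 25.3 kcal/mol under the calculated value.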